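`c1ccc(CS[C:3]([O:9][CH2:6][CH:4]=[CH2:8])=[S:1])cc1`

Notes to self, on what "the barrier" means for one saddle point.

Six reacting atoms form the ring to watch: S1, C3, O9, C6, C4, C8 and back to S1. The step as drawn: `c1ccc(CS[C:3]([O:9][CH2:6][CH:4]=[CH2:8])=[S:1])cc1>>c1ccc(CS[C:3](=[O:9])[S:1][CH2:8][CH:4]=[CH2:6])cc1`. Reading the left side: S1 is doubly bonded to C3, C3 also carries O9 and the benzyl-bearing sulfur, O9 is bonded to the methylene carbon C6, C6 is bonded to C4, and C4 is doubly bonded to the terminal carbon C8. Reading the right side: S1-C8 is a new bond and O9-C6 is lost. C3-O9 rises to a double bond, S1-C3 drops to a single bond, C6-C4 rises to a double bond, and C4-C8 drops to a single bond. The benzyl group and its sulfur stand outside the ring, drawn alike on both sides. The step drawn here, read from left to right, is a concerted [3,3] rearrangement of an O-allylic thiono compound to the S-allylic thiolo compound. At the saddle point the ring is a chair.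

So what is open? How high does that saddle point stand over the reactant? What happens to the height on going from one kind of energy to the next? What happens to it when the zero moves? And where does the step end?

One convention for everything below: unless something else is named, an energy here is an electronic energy at ωB97M-V/def2-TZVP on geometries from B3LYP-D3(BJ)/def2-SVP in the gas phase, and a barrier is counted from the reactant at its lowest located minimum. In the calculation the saddle point stands at a barrier of 27.8 kcal/mol in electronic energy above the reactant at its lowest located minimum at ωB97M-V/def2-TZVP//B3LYP-D3(BJ)/def2-SVP in the gas phase. Zero-point energy is the next kind, and with it comes a barrier of 26.7 kcal/mol in electronic energy with zero-point energy above the reactant at its lowest located minimum at ωB97M-V/def2-TZVP//B3LYP-D3(BJ)/def2-SVP in the gas phase. Enthalpy gives a barrier of 26.2 kcal/mol in enthalpy above the reactant at its lowest located minimum at ωB97M-V/def2-TZVP//B3LYP-D3(BJ)/def2-SVP in the gas phase. The harmonic free energy gives a barrier of 28.6 kcal/mol in free energy (harmonic, 1 atm) above the reactant at its lowest located minimum at ωB97M-V/def2-TZVP//B3LYP-D3(BJ)/def2-SVP in the gas phase. Treating the low modes after Grimme, the free energy stands at a barrier of 27.7 kcal/mol in free energy (low modes after Grimme, 1 atm) above the reactant at its lowest located minimum at ωB97M-V/def2-TZVP//B3LYP-D3(BJ)/def2-SVP in the gas phase.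

The standard state of a free energy is the reference pressure or concentration of the species to which that free energy refers. With the other standard state, the harmonic treatment gives a barrier of 28.6 kcal/mol in free energy (harmonic, 1 M) above the reactant at its lowest located minimum at ωB97M-V/def2-TZVP//B3LYP-D3(BJ)/def2-SVP in the gas phase. The Grimme treatment, with that same standard state, gives a barrier of 27.7 kcal/mol in free energy (low modes after Grimme, 1 M) above the reactant at its lowest located minimum at ωB97M-V/def2-TZVP//B3LYP-D3(BJ)/def2-SVP in the gas phase.

Now the zero. All of the above counts from the reactant at its lowest located minimum. The path has a starting point of its own, the minimum at its reactant end, and from there the saddle point stands at a barrier of 21.4 kcal/mol in electronic energy above the minimum at the reactant end of the path at ωB97M-V/def2-TZVP//B3LYP-D3(BJ)/def2-SVP in the gas phase.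

Last, where the step leads. The step has a -18.7 kcal/mol reaction energy in electronic energy between the minima at the two ends of the path at ωB97M-V/def2-TZVP//B3LYP-D3(BJ)/def2-SVP in the gas phase. The step shows a -16.5 kcal/mol reaction energy in electronic energy between the minima at the two ends of the path at B3LYP-D3(BJ)/def2-SVP in the gas phase.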